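`N[C:8]1=[C:7](N)[C:4](=[O:5])[CH2:3]O1`

Both starting materials are five-membered rings that hold one ring oxygen, a ketone at C4 and a double bond between C7 and C8. The amino member is `N[C:8]1=[C:7](N)[C:4](=[O:5])[CH2:3]O1`, the methyl member `C[C:7]1=[C:8](N)O[CH2:3][C:4]1=[O:5]`. In each, C8 carries an amino group and the ring oxygen, and C3 is the ring methylene between that oxygen and C4. The step is a ring contraction. C3-C4 breaks and C3-C8 forms, which leaves a three-membered oxygen ring on C8 and a ketene unit made of C7, C4 and O5, as in `NC(=C=O)C1(N)CO1` and `CC(=C=O)[C@@]1(N)CO1`. The four reacting carbons form a ring of four atoms at the transition state.

The one change is the group on C7, amino or methyl. C7 itself takes part in neither the new bond nor the broken one. It is bonded to C8 on one side and to C4 on the other, and is thus a direct neighbour of both.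

The forecaster reasoned that the groups on C8 are shared by both members and that the difference should come from the C7 group. A methyl group was expected to sit comfortably on the carbon of the growing ketene. The forecaster thought an amino group there would be a poor match for the ketene, and that it would give up the conjugation it had in the ring. From the structures one would therefore expect the methyl member to have the easier climb.

As a convention for the energies, barriers are counted from the minimum at the reactant end of the path; unless something else is named they are given in electronic energy, in the gas phase, at ωB97M-V/def2-TZVP//B3LYP-D3(BJ)/def2-SVP. On the size of the gap, the barrier in electronic energy above the minimum at the reactant end of the path at ωB97M-V/def2-TZVP//B3LYP-D3(BJ)/def2-SVP in the gas phase of the amino member and that of the methyl member lie 0.2 kcal/mol apart, which counts as about the same. On the two barriers side by side: the blind forecast that the methyl member would have the lower barrier does not hold: the barrier in electronic energy above the minimum at the reactant end of the path at ωB97M-V/def2-TZVP//B3LYP-D3(BJ)/def2-SVP in the gas phase for the methyl member, 77.3 kcal/mol, and that for the amino member, 77.5 kcal/mol, are about the same.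

Next come the two bonds at the saddle point; the bond orders are of Wiberg's kind, in the IAO basis, at B3LYP-D3(BJ)/def2-SVP. For C3-C8 and C3-C4 the calculation finds that the two members are about the same in the mean share of their change in bond order that the two forming and breaking bonds have made, the share of its change in bond order that C3-C8 has made, the share of its change in bond order that C3-C4 has made and the synchronicity, all at the transition state. At the end of the step the calculation finds that the reaction energy in electronic energy between the minima at the two ends of the path at ωB97M-V/def2-TZVP//B3LYP-D3(BJ)/def2-SVP in the gas phase for the amino member, 48.7 kcal/mol, is higher than that for the methyl member, 45.7 kcal/mol.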